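`C1CC([C:7]2([N+:6](=[O:8])[O-:9])CC[CH2:4]2)C1>>[O:8]=[N:6][OH:9].C1CC([C:7]2=[CH:4]CC2)C1`

`Fc1c(F)c(F)c([C:7]2([N+:6](=[O:8])[O-:9])CC[CH2:4]2)c(F)c1F>>[O:8]=[N:6][OH:9].Fc1c(F)c(F)c([C:7]2=[CH:4]CC2)c(F)c1F`

Read from left to right, both reactions drawn here are of one class: each is a five-centre loss of nitrous acid from a nitroalkane.

Same in both: a cyclobutane ring with a nitro group on the ring carbon C7. N6 is the nitro nitrogen, O8 and O9 are its two oxygens. C7 carries no hydrogen. C4 is the ring methylene directly bonded to C7, and H4 is one of its two hydrogens. The other ring carbons are plain methylenes, and none of their bonds is touched.

Bond changes, identical for both members: H4-O9 forms, H4-C4 breaks, C7-N6 breaks. C4-C7 rises to a double bond.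

The one thing changed between the two is the group on C7. Note for later: C7 is one end of the breaking C7-N6 bond, and the group sits directly on this reacting atom. It is two bonds away from H4's starting point on C4, counting through C7. In the cyclobutyl member the group is a saturated ring of four carbons, attached to C7 through one of them. In the pentafluorophenyl member it is a benzene ring with fluorine on five carbons, attached to C7 through the sixth. No bond inside either group forms or breaks.

Products: each member gives nitrous acid, with the former H4 now on O9, plus a cyclobutene that keeps its group on the alkene carbon C7.

No structure is optimised anew in the solvent model: the geometries are the gas-phase ones; the kind of energy and the level stay the same throughout: electronic energy, at B3LYP-D3(BJ)/def2-SVP; a gap is called only where it is larger than 1.0 kcal/mol; for either member a barrier is the height above the reactant at its lowest located minimum.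

In the gas phase, the cyclobutyl member has a barrier of 46.9 kcal/mol and the pentafluorophenyl member one of 42.0 kcal/mol, a gap of 4.9 kcal/mol with the pentafluorophenyl member as the lower.

In a conductor-like polarizable continuum model of toluene the barrier is 47.0 kcal/mol for the cyclobutyl member and 41.9 kcal/mol for the pentafluorophenyl member; between the two lies a gap of 5.1 kcal/mol, the pentafluorophenyl member being the lower.

The change from the gas phase to the conductor-like model of toluene moves the cyclobutyl member's barrier by +0.1 kcal/mol and the pentafluorophenyl member's by -0.1 kcal/mol; taken as the pentafluorophenyl member's barrier less the cyclobutyl member's, the gap is -4.9 kcal/mol in the gas phase and -5.1 kcal/mol in the conductor-like model of toluene, a move of 0.2 kcal/mol.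

Taking the counted pairs of the class together, 88 pairs of 93 reactions, barriers move by 0.2 kcal/mol in the median, gaps by 0.2 kcal/mol, each taken without its sign; in eight of ten pairs the gap moves by 0.5 kcal/mol at most; of the 46 pairs with a called gap in the gas phase the order is the same in the conductor-like model of toluene for 43, the other way round for none and too close to call for 3; the class's count takes in this pair too.

When a further pair of the class is taken up, the gap in the gas phase carries over to the conductor-like model of toluene as it is, within 0.5 kcal/mol in eight cases of ten; a single barrier moves no further here than a gap: 0.2 kcal/mol in the median against 0.2 kcal/mol; none of these numbers says how accurate the continuum model is.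

With 0.2 kcal/mol, the move of this pair's gap lies within the allowance of 0.5 kcal/mol; the order of the two holds, with the pentafluorophenyl member the lower in the gas phase as in the conductor-like model of toluene.

How often such an estimate holds was counted on some computed cases of the class; for further cases it may hold less often.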